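`C/[CH:6]=[CH:3]/[CH:1]=[CH:10]\[C:9](c1ccccn1)=[C:5]=[O:4]`

The bonds to be made and broken run along the labelled chain C5, C9, C10, C1, C3, C6 in `C/[CH:6]=[CH:3]/[CH:1]=[CH:10]\[C:9](c1ccccn1)=[C:5]=[O:4]>>C[C@@H:6]1[CH:3]=[CH:1][CH:10]=[C:9](c2ccccn2)[C:5]1=[O:4]`. As drawn, from left to right, this step is a six-electron ring closure of a dienylketene to a cyclohexa-2,4-dienone. The left side is one open-chain molecule, a ketene with C5 as its central carbon and with a diene chain on C9 that ends at C6. The right side is likewise one molecule, a six-membered carbocycle with C5 in the ring as a ketone carbon. C5-C6 is the new bond, and it closes the ring. No pair of atoms joined on the left is parted on the right; the changes elsewhere along the chain are changes of bond order. C3-C6 drops to a single bond, and C1-C3 rises to a double bond. C10-C1 drops to a single bond, and C9-C10 rises to a double bond. C5-C9 drops to a single bond. The left-hand drawing places C3 and C9 cis across the C10-C1 double bond, and the methyl group and C1 trans across the C3-C6 double bond. C6 bears that methyl group and one hydrogen, and on the right it is a stereocentre with its configuration drawn. C9 bears a pyridine ring, joined through the carbon beside the ring nitrogen. Throughout this class one molecule becomes another; each reaction energy is the difference between the reactant and the product, each at its lowest located minimum: what the product side has, less what the reactant side has; everything here is at B3LYP-D3(BJ)/def2-SVP in the gas phase, the geometries and harmonic frequencies too. The correction of this step is +2.2 kcal/mol: its reaction energy is -25.2 kcal/mol in electronic energy and -23.0 kcal/mol with zero-point energy. With the count of molecules unchanged no vibration is won from free motion or lost to it; each vibration holds zero-point energy even at absolute zero, and the correction comes from how stiff the vibrations are on either side. For the 14,077 computed steps of whatever class in which one molecule becomes another, the largest with 26 non-hydrogen atoms, the median of the corrections is 0.0 kcal/mol and four in five fall between -0.9 kcal/mol and +1.8 kcal/mol; for a step whose class is not counted, that gives: the electronic reaction energy as it stands, margin 1.8 kcal/mol. Among 127 counted steps of this class the median correction is +1.8 kcal/mol; +1.6 kcal/mol to +2.3 kcal/mol holds four in five; this step's own correction lies inside that range. The class's rule gives a further step's reaction energy with zero-point energy as its electronic reaction energy plus 1.8 kcal/mol, give or take 0.5 kcal/mol (how far that range reaches from its median); a margin here is on the correction alone, not on the reaction energy's own accuracy. This step by the coarser rule: -25.2 kcal/mol unchanged, against -23.0 kcal/mol from the calculation, a gap of 2.2 kcal/mol, outside that rule's margin of 1.8 kcal/mol. The class's rule, worked likewise: -25.2 kcal/mol plus 1.8 kcal/mol gives -23.4 kcal/mol, 0.4 kcal/mol from the computed -23.0 kcal/mol, inside the class's margin of 0.5 kcal/mol; on this step the class's rule is the closer of the two.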